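Bonds to make and break, named by their atom labels, all sit in this one drawing: `CN[O:8][CH2:9][CH:6](C)[C:3](=O)O>>C[CH:6]=[CH2:9].CN[O:8][C:3](=O)O`. This step is classed by the bonds that change in it: a carbon-oxygen bond forms, a carbon-carbon bond breaks, a carbon-oxygen bond breaks and a carbon-carbon single bond becomes a double bond; the other members are steps that start from one molecule, taken from two public data sets and computed anew, that share this pattern. Membership goes by the changing bonds and by which of them share an atom, not by what else the molecule bears; the largest member has 10 non-hydrogen atoms.

Note to self, reading the reactant along its chain: it is one open-chain molecule, a carboxylic acid. The acid carbon C3 carries a carbonyl oxygen and a hydroxyl group and is joined to C6. C6 is a methine carbon holding C3, a methyl group, one hydrogen and C9. C9 is a methylene carbon joined to O8, and O8 links on to a nitrogen that bears a methyl group and one hydrogen. The reacting atoms run C3, C6, C9, O8 along that chain. The new bond is C3-O8, between the acid carbon and the oxygen at the other end of this stretch. C6-C3 breaks, C9-O8 breaks, and C6-C9 rises to a double bond. At the saddle point the reacting atoms C3, C6, C9 and O8 form a ring of four atoms. Two molecules leave: propene, where C6 bears the methyl group and one hydrogen and C9 bears two hydrogens, and a second molecule, where C3 holds O8, the carbonyl oxygen and the hydroxyl group, and O8 links C3 to the nitrogen.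

Both barriers are electronic energies in the gas phase, counted from the minimum at the reactant end of the path, on geometries from B3LYP-D3(BJ)/def2-SVP. From B3LYP/def2-SVP to B3LYP-D3(BJ)/def2-SVP this step's barrier goes from 71.4 kcal/mol to 70.7 kcal/mol: by -0.7 kcal/mol. That move has a median of -0.1 kcal/mol in its class (343 steps computed alike) and runs from -0.8 kcal/mol to +0.4 kcal/mol in eight of ten: this step lies inside that span. The class's median move is small, -0.1 kcal/mol, so it is the allowance that counts; take the barrier at B3LYP/def2-SVP of a next step computed alike and add the median of its class; the barrier at B3LYP-D3(BJ)/def2-SVP should lie within 0.7 kcal/mol of that: the sum lay that near in eight of ten or more of the steps counted. With nothing added this step's barriers at B3LYP/def2-SVP and at B3LYP-D3(BJ)/def2-SVP lie 0.7 kcal/mol apart; adding the median gives 71.3 kcal/mol and leaves 0.6 kcal/mol: within the allowance. This step is itself among the 343 steps counted.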